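A: How high is the barrier to turning these rings past each other?

B: Start with the drawing. `[c:4]1([NH2:1])[c:7](-[c:6]2[c:3](ccc[cH:2]2)[Br:8])[c:10](c(C(OC)=O)nc1C(=O)OC)[CH3:9]` A pyridine ring holds an ester group on each carbon beside its nitrogen, and a bromophenyl ring hangs from C7. The moving part is C7-C6, the bond joining those rings.

A: What does that bond do?

B: The motion is the passage of two joined aromatic rings through one plane.

A: Which groups stand around it?

B: Around C7-C6, C3 bears a bromine, C2 bears a hydrogen, C4 bears an amino group and C10 bears a methyl group. In the flat form C4 lines up with C2, and C10 with C3.

A: Where do the figures come from?

B: The energies and coordinates come from a neural network potential named OrbMol v2.

A: What did the forecaster make of the structure before seeing any figure?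

B: The forecaster saw almost every position flanking the bond occupied and placed the rings nearly at right angles in the minimum. The angle was set a little short of exact, as the bromine and methyl sides looked unbalanced and the amino group could lean weakly toward the bromine or the ring face. This passage seemed the harder of the routes through the plane, with bromine sliding past the methyl group while H2 went by the amino group. The forecaster let the bromine and methyl contact dominate the cost, drawing on what a simple biaryl pays when such large groups meet. The hydrogen and amino contact was expected to add a lesser share, as the amino group could pyramidalize and tilt its hydrogens away. The ester beside C10 was thought to add a little further by stopping the methyl group from bending away. Some relief was credited to in-plane splaying of the bond angles and bending of the rings at the saddle point, and the forecaster then committed to a single figure.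

A: What did the calculation return?

B: Numbers mean gas-phase electronic energy, measured from the first minimum. The computation gives a 42.5 kcal/mol barrier. The barrier belongs to a single initial conformer.

A: How did the forecast fare on that figure?

B: The guess for the barrier, 26.0 kcal/mol, lay 16.5 kcal/mol too low.

A: How do the two ends of the passage compare?

B: End minus start is 0.1 kcal/mol, too little to call one the lower.

A: Which method stands behind those energies?

B: The potential was fitted to ωB97M-V with def2-TZVPD.

A: How does the geometry move along the path?

B: The twist about C7-C6 is about 85° in the form it leaves, 14° in the transition structure and about 85° in the form it reaches. For the twist at the start the forecast stood at 84°, about 1° too narrow. The dihedral angle C4-C7-C6-C3 is 169° in the transition structure.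

A: What happens at the contacts on each side?

B: Where C4 passes C2, H1···H2 closes to 2.09 Å at the saddle. At the transition state, where C10 meets C3, H9···Br8 is down to 2.64 Å.

A: How does the framework respond?

B: The angle C10-C7-C6 runs from 121° in the form it leaves to 129° at the transition state and to 122° in the form it reaches. C7-C6 is 1.49 Å in the form it leaves, 1.52 Å at the transition state and 1.49 Å in the form it reaches.

A: Does this cover the other passage as well?

B: Only this passage was computed, not the one that brings C4 past C3.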